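Reading `COC(=O)[N-:6]/[N+:5](C)=[N:7]/C.C[C:1]#[CH:4]>>COC(=O)[N:6]1[N:5](C)[N:7](C)[C:1](C)=[CH:4]1` from the left, the chain of three nitrogens carries a group on every atom: N6, with the formal negative charge, bears a methoxycarbonyl group; N5 in the middle, with the formal positive charge, bears a methyl group; and N7 at the other end bears a methyl group too. On the alkyne, C1 carries a methyl group and C4 a hydrogen. As drawn, from left to right, this step is a 1,3-dipolar cycloaddition of an azimine to an alkyne. The new bonds are N7-C1 and N6-C4, N7-N5 drops to a single bond, and the triple bond C1-C4 drops to a double bond. The product holds a ring of five atoms.

How high is the pass on the way to that ring? Does the height stay put when vibrations and heat enter the count? And from which starting point should it be measured?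

For the energies, unless something else is named, an energy here is an electronic energy at ωB97M-V/def2-TZVP on geometries from B3LYP-D3(BJ)/def2-SVP in the gas phase, and a barrier is counted from the separated molecules. The saddle point of this step carries a barrier in electronic energy above the separated molecules at ωB97M-V/def2-TZVP//B3LYP-D3(BJ)/def2-SVP in the gas phase that comes to 14.9 kcal/mol.

Now the vibrations come in. With zero-point energy included, the saddle point has a barrier in electronic energy with zero-point energy above the separated molecules at ωB97M-V/def2-TZVP//B3LYP-D3(BJ)/def2-SVP in the gas phase that comes to 16.3 kcal/mol. In enthalpy, the count gives a barrier in enthalpy above the separated molecules at ωB97M-V/def2-TZVP//B3LYP-D3(BJ)/def2-SVP in the gas phase that comes to 15.6 kcal/mol. In free energy, the step faces a barrier in free energy (harmonic, 1 atm) above the separated molecules at ωB97M-V/def2-TZVP//B3LYP-D3(BJ)/def2-SVP in the gas phase that comes to 28.4 kcal/mol.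

The treatment of low modes after Grimme gives each vibration an entropy between that of a harmonic oscillator and that of a free rotor, closer to the rotor the softer the vibration, while zero-point energy and enthalpy stay harmonic. Handled that way, the same saddle point has a barrier in free energy (low modes after Grimme, 1 atm) above the separated molecules at ωB97M-V/def2-TZVP//B3LYP-D3(BJ)/def2-SVP in the gas phase that comes to 28.4 kcal/mol.

The standard state is the remaining choice. On the molar scale, the harmonic treatment has a barrier in free energy (harmonic, 1 M) above the separated molecules at ωB97M-V/def2-TZVP//B3LYP-D3(BJ)/def2-SVP in the gas phase that comes to 26.5 kcal/mol. The low-mode treatment on that scale carries a barrier in free energy (low modes after Grimme, 1 M) above the separated molecules at ωB97M-V/def2-TZVP//B3LYP-D3(BJ)/def2-SVP in the gas phase that comes to 26.5 kcal/mol.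

Where does the count begin? Counted from the complex of the two partners the barrier in electronic energy at B3LYP-D3(BJ)/def2-SVP in the gas phase is 6.9 kcal/mol higher than counted from the separated molecules. Keep basis-set superposition in mind: with a double-zeta basis, partners that sit close use each other's basis functions, so the complex and the saddle point both come out a few kcal/mol too low relative to the separated molecules.

Next, the calculation gives a barrier in electronic energy above the complex of the two partners at ωB97M-V/def2-TZVP//B3LYP-D3(BJ)/def2-SVP in the gas phase that comes to 20.3 kcal/mol. In free energy, the same complex sits beneath a barrier in free energy (harmonic, 1 atm) above the complex of the two partners at ωB97M-V/def2-TZVP//B3LYP-D3(BJ)/def2-SVP in the gas phase that comes to 25.3 kcal/mol. With the low modes after Grimme, the step from the complex has a barrier in free energy (low modes after Grimme, 1 atm) above the complex of the two partners at ωB97M-V/def2-TZVP//B3LYP-D3(BJ)/def2-SVP in the gas phase that comes to 23.2 kcal/mol.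

The path ends with a reaction energy of -50.5 kcal/mol in electronic energy between the minima at the two ends of the path at ωB97M-V/def2-TZVP//B3LYP-D3(BJ)/def2-SVP in the gas phase. It also shows a reaction energy of -50.7 kcal/mol in electronic energy between the minima at the two ends of the path at B3LYP-D3(BJ)/def2-SVP in the gas phase.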